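I start at the reactant end: two separate molecules, and neither new bond exists yet. I write the step down: `CC[C:7]#[N+:5][O-:3].CN(C)[C:9]#[N:4]>>CC[c:7]1[n:5][o:3][c:9](N(C)C)[n:4]1`. The step drawn here, read from left to right, is a 1,3-dipolar cycloaddition of a nitrile oxide to a cyano group.

Now I read the left side atom by atom. In `CC[C:7]#[N+:5][O-:3]` an ethyl group hangs on C7. C7 carries a triple bond to N5. N5 bears the positive charge and O3 the negative one. In `CN(C)[C:9]#[N:4]` a dimethylamino group hangs on C9, and C9 carries a triple bond to N4.

The right side is `CC[c:7]1[n:5][o:3][c:9](N(C)C)[n:4]1`. I walk round its ring: C7, N5, O3, C9, N4, and back to C7. That is five atoms, three from the first molecule and two from the second. The ring holds two nitrogens and one oxygen. The ethyl group is still on C7. The dimethylamino group is still on C9, and its nitrogen stays outside the ring.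

I compare the two sides. O3 keeps N5 as a neighbour, N5 keeps C7, and C9 keeps N4. C7 has gained N4, and C9 has gained O3. So two bonds form: C7-N4 and O3-C9. With one of them alone I have a chain. With both I have the ring. C7-N5 and N4-C9 are triple bonds on the left and ring bonds on the right.

I fix the convention now. The setting, unless another is named: electronic energy, B3LYP-D3(BJ)/def2-SVP, the gas phase, with a barrier measured from the complex of the two partners. Bond orders are Wiberg bond orders in the IAO basis and charges are IAO charges.

I have two pairs of atoms to watch: C7 with N4, and O3 with C9. 3% of the way along the stretch of the path in which the bonds change, the electronic energy at B3LYP-D3(BJ)/def2-SVP in the gas phase lies 13.5 kcal/mol above the complex of the two partners; C7-N4 measures 2.33 Å (bond order 0.08), O3-C9 measures 2.62 Å (0.06).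

Where does the transition state lie? The transition state lies at 27% of the stretch of the path in which the bonds change. How high does it stand? The calculation gives a barrier of 18.2 kcal/mol above the complex of the two partners, in electronic energy at B3LYP-D3(BJ)/def2-SVP in the gas phase. Beside it stands a barrier of 19.5 kcal/mol above the complex of the two partners, in electronic energy at ωB97M-V/def2-TZVP//B3LYP-D3(BJ)/def2-SVP in the gas phase. How far have the bond changes come there? Judged by how far the bond changes have come at the transition state, 20% on average (under 40% early, over 60% late), the transition state is early; the per cent of the stretch says where it lies on the way, which is another measure.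

Do C7-N4 and O3-C9 change together or one after the other? Along the path C7-N4 changes before O3-C9. Where along the stretch is each of them half changed? C7-N4 is half changed at 43% of the stretch of the path in which the bonds change, and O3-C9 is half changed at 64% of that stretch. The path runs in one stage.

I read C7 with N4 and O3 with C9 once more. 97% of the way along the stretch of the path in which the bonds change, the electronic energy at B3LYP-D3(BJ)/def2-SVP in the gas phase lies 42.5 kcal/mol below the complex of the two partners; C7-N4 measures 1.40 Å (bond order 1.18), O3-C9 measures 1.47 Å (1.00). From the point at 97% of that stretch the energy has 12.3 kcal/mol yet to fall to the minimum at the product end of the path. The calculation gives a reaction energy that comes to -54.8 kcal/mol between the minima at the two ends of the path, in electronic energy at B3LYP-D3(BJ)/def2-SVP in the gas phase.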